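Let us read the bonds that change straight off the drawing: `Br[c:5]1o[cH:6][cH:7][cH:3]1.c1csc([CH:9]=[O:8])c1>>Br[C@:5]12O[C@H:6]([CH:7]=[CH:3]1)[O:8][C@@H:9]2c1cccs1`. We have a furan ring with bromine on a carbon next to the ring oxygen, and a thiophene ring that carries an aldehyde group. Two bonds form, C5-C9 and C6-O8, and a bicyclic product with two bridging oxygens closes. In the calculation, at the reactant end of the path the two partners lie side by side in one complex.

Bond by bond, the Wiberg order (IAO basis, at B3LYP-D3(BJ)/def2-SVP) at the reactant end of the path, then at the transition state, then at the product end: C5-C9 0.01, 0.52, 0.90; C6-O8 0.01, 0.44, 0.90; C3-C7 1.25, 1.62, 1.89; C5-C3 1.59, 1.19, 1.00; C7-C6 1.64, 1.20, 0.98; C9-O8 1.83, 1.31, 0.96.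

Over the bonds that form or break (C5-C9 and C6-O8), and not over those that only change their order, the synchronicity at the transition state comes to 0.92; at 1 all of them would have gone through the same share of their change in bond order.

Again reactant end, transition state, product end of the path: the labelled atoms' IAO charges, at B3LYP-D3(BJ)/def2-SVP, in e: C5 0.06, 0.08, 0.15; C3 -0.20, -0.14, -0.15; C7 -0.19, -0.17, -0.16; C6 0.03, 0.20, 0.26; C9 0.24, 0.12, 0.08; O8 -0.40, -0.46, -0.41.

C9 is the aldehyde carbon, with the thiophene ring on one side and the carbonyl oxygen O8 on the other. On our board, the largest shift toward negative charge among the labelled atoms on the way to the transition state is C9's: 0.12 e. C6 is the furan carbon that bears a hydrogen and sits next to the ring oxygen, across the ring from the carbon with the bromine. For this position the computed charges say that among the labelled atoms C6 has become more positive by 0.17 e on the way to the transition state, more than any other.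

Most of the shift in charge on the labelled atoms is done by the transition state.

Reactant end of the path, transition state, product end: in that order, the sum of the Wiberg orders of the changing bonds that end at one atom: C9 (C5-C9 and C9-O8): 1.84, 1.83, 1.86, all three within 0.10 of each other; C6 (C6-O8 and C7-C6): 1.65, 1.64, 1.88, the transition state's neither the lowest nor the highest of the three by as much as 0.10.

For the furan and the aldehyde meeting in the endo arrangement, with the reacting atoms in a ring of six atoms, the calculation gives a 24.4 kcal/mol barrier in electronic energy above the separated molecules at ωB97M-V/def2-TZVP//B3LYP-D3(BJ)/def2-SVP in the gas phase.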